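Reading the drawing, reacting atoms to start with. In `Fc1ccc(-c2cccc[n:1]2)cc1` the reacting atom is the ring nitrogen N1 of a six-membered pyridine ring. One ring carbon next to N1 bears a benzene ring with a fluorine para to the bond between the two rings, and the other ring carbon next to N1 carries a hydrogen. N1 has no formal charge on this side. In `C[C:8](=[O:2])[O:9][OH:3]` the carbonyl carbon C8 bears the carbonyl oxygen O2 and the peroxy oxygen O9; O9 is bonded to O3, and O3 carries H3. The whole step as drawn: `Fc1ccc(-c2cccc[n:1]2)cc1.C[C:8](=[O:2])[O:9][OH:3]>>Fc1ccc(-c2cccc[n+:1]2[O-:3])cc1.C[C:8]([OH:2])=[O:9]`. As drawn, from left to right, this step is an oxidation of a pyridine at nitrogen to its N-oxide by a peracid.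

On the product side, `[O-:3][n+:1]1ccccc1-c1ccc(F)cc1` has O3 bonded to N1, with a formal positive charge on N1 and a formal negative charge on O3. The partner product `C[C:8](=[O:9])[OH:2]` is acetic acid, in which O2 is the hydroxyl oxygen bearing the former H3 and O9 is the carbonyl oxygen. Two bonds are new: N1-O3 forms and H3-O2 forms. Two are gone: O3-O9 breaks and O3-H3 breaks. O3 has N1 as its one bonded neighbour on the right, where it had two neighbours on the left. At C8 the two oxygens trade roles: C8-O2 drops to a single bond, and O9-C8 rises to a double bond. The class is one in which two molecules become two others; the two reaction energies told here are taken between the separate, relaxed molecules of the two sides, as the product side's energy less the reactant side's; the level is B3LYP-D3(BJ)/def2-SVP in the gas phase, for geometries and harmonic frequencies too; each species counts as an ideal gas at 1 atm, 298.15 K. A correction of +1.9 kcal/mol leads from this step's reaction energy of -23.6 kcal/mol in electronic energy to -21.7 kcal/mol in free energy. By itself the entropy term is +1.4 kcal/mol: no molecule is gained or lost, so little free motion is traded for vibration or back; beside the entropy term stands +0.5 kcal/mol of zero-point energy and thermal enthalpy. Across all classes, over 2,071 computed steps in which two molecules become two others (none larger than 23 non-hydrogen atoms), the corrections centre on a median of +1.9 kcal/mol, with four in five between +0.1 kcal/mol and +3.7 kcal/mol; for a similar step of a class not counted here: add 1.9 kcal/mol to its electronic reaction energy; margin 1.8 kcal/mol. A step run backwards has the opposite correction, though, so that estimate holds only for steps like those counted. In this class by itself 58 steps are counted: a median correction of +1.0 kcal/mol, with four in five from +0.8 kcal/mol to +1.7 kcal/mol; this step lies over that range. With the class known, add 1.0 kcal/mol to a further step's electronic reaction energy to get the one in free energy, with a margin of 0.7 kcal/mol, as far as that range reaches from the median; a margin here is on the correction alone, not on the reaction energy's own accuracy. For this step the coarser estimate, -21.7 kcal/mol, meets the computed value to the tenth. With the class known, -23.6 kcal/mol plus 1.0 kcal/mol comes to -22.6 kcal/mol, which leaves 0.9 kcal/mol to the computed -21.7 kcal/mol, outside the class's margin of 0.7 kcal/mol; here the coarser rule comes nearer.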